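Look at what sits on the reacting carbons in `O=c1o[cH:1][cH:3][cH:8][cH:5]1.c1coc([CH:9]=[CH2:2])c1>>O=C1O[C@@H:1]2[CH:3]=[CH:8][C@H:5]1[CH2:2][C@@H:9]2c1ccco1`: C1 carries the ring oxygen of the pyrone, C5 stands next to its carbonyl carbon, C9 carries the furan ring, and C2 is the methylene end of the alkene. The step drawn here, read from left to right, is a Diels-Alder reaction of a 2-pyrone with an alkene. The left side holds two molecules. The pyrone `O=c1[cH:5][cH:8][cH:3][cH:1]o1` is a six-membered ring with one oxygen in it and a carbonyl group on the ring carbon beside that oxygen. Its partner `[CH2:2]=[CH:9]c1ccco1` is a furan ring with a vinyl group on it. Two bonds form, C5-C2 and C1-C9, each joining one end of the alkene to the pyrone ring. No bond breaks as drawn. With the pyrone written in alternating bonds, C3-C1 and C5-C8 each drop to a single bond, C2-C9 drops to a single bond, and C8-C3 rises to a double bond. The right side holds one molecule, `O=C1O[C@@H:1]2[CH:3]=[CH:8][C@H:5]1[CH2:2][C@@H:9]2c1ccco1`, a bicyclic compound. Three bridges join C1 and C5 in it: the ester unit, the pair C3 and C8, and the pair C2 and C9. C1, C5 and C9 are now saturated carbons with one hydrogen each, all three drawn as stereocentres, and C2 is a ring methylene.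

Everything here is at B3LYP-D3(BJ)/def2-SVP in the gas phase, the geometries and harmonic frequencies too; the class is one in which two molecules become one; for both reaction energies the reactant side's energy is taken off the product side's: a difference between the separate, relaxed molecules of the two sides; 298.15 K, every species an ideal gas at 1 atm. This step's reaction energy is -21.2 kcal/mol in electronic energy and -3.4 kcal/mol in free energy: a correction of +17.8 kcal/mol. By itself the entropy term is +14.3 kcal/mol: of two molecules' translation and rotation only one molecule's is left in the product; the remaining +3.5 kcal/mol of the correction comes from zero-point energy and thermal enthalpy. Over 22,021 computed steps of every class in which two molecules become one (up to 28 non-hydrogen atoms), the median of the corrections is +18.1 kcal/mol and four in five fall between +16.1 kcal/mol and +19.7 kcal/mol; where no class is known, add 18.1 kcal/mol to the electronic reaction energy and keep a margin of 2.0 kcal/mol. That count is mostly of cycloadditions, though, and a whole class of any kind can lie outside its margin, often at about 15 kcal/mol. Counting this class alone, 317 steps give a median correction of +18.8 kcal/mol, four in five between +18.1 kcal/mol and +19.5 kcal/mol; the step told here stands under that range. For a further step of the class: add 18.8 kcal/mol to its electronic reaction energy to obtain the one in free energy; margin 0.7 kcal/mol, as far as that range reaches from the median; such a margin covers the correction alone and says nothing of how accurate either reaction energy is. This step by the coarser rule: -3.1 kcal/mol, against -3.4 kcal/mol from the calculation, a gap of 0.3 kcal/mol, inside that rule's margin of 2.0 kcal/mol. By the class's rule the estimate is -21.2 kcal/mol plus 18.8 kcal/mol, or -2.4 kcal/mol: a gap of 1.0 kcal/mol to the computed -3.4 kcal/mol, outside that rule's margin of 0.7 kcal/mol; of the two the rule by the count of molecules lands nearer.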